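`CC(=O)OC[C:3]1=[C:6](C(F)(F)F)[C@H:8]2CC[C@@H:4]1[C:7]2=[O:5]>>CC(=O)OC[C:3]1=[CH:4]CC[CH:8]=[C:6]1C(F)(F)F.[C-:7]#[O+:5]`

`O=C[C:3]1=[C:6](C(F)(F)F)[C@@H:8]2CC[C@H:4]1[C:7]2=[O:5]>>O=C[C:3]1=[CH:4]CC[CH:8]=[C:6]1C(F)(F)F.[C-:7]#[O+:5]`

Each of the two reactions drawn here, read from left to right, is a cheletropic loss of carbon monoxide from a cyclic ketone to a diene.

The single change between the two structures lies on C3: the acetoxymethyl member carries an acetoxymethyl group there, joined through its methylene carbon, and the formyl member carries a formyl group, joined through its carbonyl carbon. Each reactant is a bicyclic ketone built on a six-membered carbon ring. Around that ring stand C3, C6, C8, two methylene carbons and C4, with a double bond between C3 and C6 and a trifluoromethyl group on C6 in both members. The carbonyl carbon C7 bridges C8 and C4 and bears O5.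

In both reactions C8-C7 and C4-C7 break, and no new bond joins two atoms that were apart. C7 departs with O5 as carbon monoxide. Within the ring, C8-C6 rises to a double bond, C3-C4 rises to a double bond, and C6-C3 drops to a single bond. C7-O5 is drawn double in the reactant and triple in carbon monoxide.

The varied group stands on C3, a ring carbon that keeps all its neighbours and lies next to C4, one end of a breaking bond. The products are carbon monoxide and a diene in the six-membered ring, with the varied group on C3 and the trifluoromethyl group on C6, the two inner carbons of the diene.

One set of geometries, from the gas phase, serves both media; which barrier is the lower is said only for gaps over 1.0 kcal/mol; the zero of both barriers is the reactant at its lowest located minimum; the numbers compared are electronic energies at B3LYP-D3(BJ)/def2-SVP.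

The acetoxymethyl member's barrier stands at 34.8 kcal/mol and the formyl member's at 32.6 kcal/mol in the gas phase: the two lie 2.2 kcal/mol apart, and the formyl member has the lower barrier.

The acetoxymethyl member comes to a barrier of 35.4 kcal/mol in a conductor-like polarizable continuum model of toluene, the formyl member to one of 33.2 kcal/mol; the gap is 2.2 kcal/mol, and the lower barrier is the formyl member's.

Going from the gas phase to the conductor-like model of toluene, the barrier of the acetoxymethyl member moves by +0.6 kcal/mol, that of the formyl member by +0.6 kcal/mol; the gap, the formyl member's barrier less the acetoxymethyl member's, stays at -2.2 kcal/mol: unchanged to the tenth.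

Over 320 counted pairs, made of 264 reactions of this class, the sizes of the moves have these medians: 1.1 kcal/mol for a barrier, 0.1 kcal/mol for a gap; for eight of ten gaps the move is 0.3 kcal/mol or less; among the 131 pairs with a called gap in the gas phase the order is the same in the conductor-like model of toluene for 122, the other way round for none and too close to call for 9; this pair is among those counted.

With a further pair of the class in view, the gap in the conductor-like model of toluene is estimated as the gap in the gas phase, plus or minus 0.3 kcal/mol in eight cases of ten; against a gap's 0.1 kcal/mol, a barrier's own median move is 1.1 kcal/mol: twice as much or more; what is counted is what the change of medium does to a pair's gap, not the error of the continuum model.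

With 0.0 kcal/mol, the move of this pair's gap lies within the allowance of 0.3 kcal/mol; the pair's order holds: the formyl member has the lower barrier in the gas phase and in the conductor-like model of toluene.

How often such an estimate holds was counted on some computed cases of the class; for further cases it may hold less often.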